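At the reactant end of the path stand two partners, and a careful sceptic trusts only what is drawn of them. The reaction as drawn is `C/[N+:5]([CH2-:8])=[CH:6]\C.C[C:4]#[C:9]c1ccccn1>>C[N:5]1[CH2:8][C:4](C)=[C:9](c2ccccn2)[C@@H:6]1C`.

The step drawn here, read from left to right, is a 1,3-dipolar cycloaddition of an azomethine ylide to an alkyne.

Take the left-hand partner atom by atom. N5 carries a methyl group and a formal positive charge. It is doubly bonded to C6, which bears a methyl group and one hydrogen, and singly bonded to C8, a methylene end with a formal negative charge. In the right-hand partner, C4 and C9 are joined by a triple bond. C4 carries a methyl group, and C9 carries a pyridine ring, attached at the ring carbon next to the ring nitrogen.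

Now check the right-hand side of the drawing. It holds a ring of five atoms, running N5, C8, C4, C9, C6 and back to N5, and it shows no formal charges. Two bonds form, C6-C9 and C8-C4. C6-N5 drops to a single bond. C9-C4 is drawn as a triple bond on the left and a double bond on the right. Count the hydrogens as well: C8 keeps two and C6 keeps one.

The drawing names atoms and bonds; for energies a sceptic has a calculation to question. In that calculation the level is B3LYP-D3(BJ)/def2-SVP in the gas phase, the energies are given in electronic energy and a barrier is counted from the complex of the two partners, unless something else is named. Likewise, the bond orders are of Wiberg's kind, in the IAO basis.

Where on the way does the transition state lie? The transition state lies at 15% of the stretch of the path in which the bonds change. How far have the bond changes come by then? Judged by how far the bond changes have come at the transition state, 13% on average (under 40% early, over 60% late), the transition state is early; the per cent of the stretch says where it lies on the way, which is another measure. And how high is that saddle point? The computed answer is a barrier of 1.3 kcal/mol at B3LYP-D3(BJ)/def2-SVP in the gas phase, in electronic energy, above the complex of the two partners. Beside that figure stands a barrier of 2.5 kcal/mol at ωB97M-V/def2-TZVP//B3LYP-D3(BJ)/def2-SVP in the gas phase, in electronic energy, above the complex of the two partners.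

The two new bonds still need testing. Do they change in one go, or one after the other? Along the path C8-C4 changes before C6-C9.

Look at the pair C8 and C4 and the pair C6 and C9. What separates each pair past the transition state? 24% of the way along the stretch of the path in which the bonds change, the electronic energy at B3LYP-D3(BJ)/def2-SVP in the gas phase lies 0.7 kcal/mol above the complex of the two partners; C6-C9 measures 2.71 Å (bond order 0.15), C8-C4 measures 2.27 Å (0.32).

Keep to the same two pairs and ask once more: how do they stand at the close of the stretch of bond change? 99% of the way along that stretch, the energy lies at -51.9 kcal/mol; C6-C9 measures 1.66 Å (bond order 0.89), C8-C4 measures 1.54 Å (0.97). The point at 99% of that stretch is not the path's end: its energy stands 20.4 kcal/mol above the minimum at the product end of the path. The calculation gives a reaction energy of -72.3 kcal/mol at B3LYP-D3(BJ)/def2-SVP in the gas phase, in electronic energy, between the minima at the two ends of the path.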